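What is the barrier of the step `CC(C)(C)[c:2]1[n:9][n:3][cH:11][n:1][n:4]1.CO[C:5]#[CH:10]>>CO[C:5]1=[CH:10][C@H:11]2[N:3]=[N:9][C@:2]1(C(C)(C)C)[N:4]=[N:1]2`, and how does its number change with the level of theory?

In the ring, C2 carries the tert-butyl group and stands between N4 and N9, while C11 carries a hydrogen and stands between N1 and N3. In the alkyne, C5 carries the methoxy group and C10 carries a hydrogen. The ring of `CC(C)(C)[c:2]1[n:9][n:3][cH:11][n:1][n:4]1` has six atoms, four of them nitrogen. Two bonds form, C2-C5 and C11-C10, and the tert-butyl and methoxy groups end up on neighbouring atoms. N4-N1 and N9-N3 rise to double bonds, while C2-N4, C2-N9, N1-C11 and N3-C11 drop to single bonds and C5-C10 drops from a triple to a double bond.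

As drawn, from left to right, this step is a Diels-Alder reaction of an azine with an alkyne.

The forecaster reasoned that the ring would be strongly electron-deficient and that the methoxy group would push electron density onto C10. The forecaster judged this pairing to be well matched. The tert-butyl group should block the approach of C5, and it should also blunt the electrophilicity of the ring slightly. The methoxy group next to it should add a further cost. The forecaster concluded that the barrier would end a little above that of a ring without the tert-butyl group. The forecaster reasoned that two new carbon-carbon sigma bonds would outweigh the loss of one alkyne pi bond. It expected the adduct to sit well below the separated molecules, with the two groups offsetting part of that gain.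

Turning to the energy of the saddle point, here the level is ωB97M-V/def2-TZVP//B3LYP-D3(BJ)/def2-SVP in the gas phase, energies are told in electronic energy and a barrier is measured from the separated molecules, save where something else is named. The calculation gives a 19.5 kcal/mol barrier at ωB97M-V/def2-TZVP//B3LYP-D3(BJ)/def2-SVP in the gas phase, in electronic energy, above the separated molecules. The blind forecast of 18.0 kcal/mol for the barrier in electronic energy above the separated molecules at ωB97M-V/def2-TZVP//B3LYP-D3(BJ)/def2-SVP in the gas phase came out 1.5 kcal/mol too low, which counts as a hit.

The same saddle point carries a number at each level. On the geometries optimised at B3LYP-D3(BJ)/def2-SVP, the saddle point's and those of the minima on both sides, the barrier in electronic energy above the separated molecules in the gas phase comes to 14.7 kcal/mol at B3LYP-D3(BJ)/def2-SVP, 22.4 kcal/mol at B3LYP/6-31G(d), 15.8 kcal/mol at M06-2X/6-31G(d), 22.3 kcal/mol at ωB97X-D/def2-TZVP and 19.5 kcal/mol at ωB97M-V/def2-TZVP. Counted against the level of the geometries, in electronic energy in the gas phase, the change from B3LYP-D3(BJ)/def2-SVP to B3LYP/6-31G(d)//B3LYP-D3(BJ)/def2-SVP raises the barrier, counted from the separated molecules, by 7.7 kcal/mol. Next, in electronic energy in the gas phase, the change from B3LYP-D3(BJ)/def2-SVP to M06-2X/6-31G(d)//B3LYP-D3(BJ)/def2-SVP raises the barrier, counted from the separated molecules, by 1.1 kcal/mol. Likewise, in electronic energy in the gas phase, the change from B3LYP-D3(BJ)/def2-SVP to ωB97X-D/def2-TZVP//B3LYP-D3(BJ)/def2-SVP raises the barrier, counted from the separated molecules, by 7.6 kcal/mol.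

The path closes with a reaction energy of -39.0 kcal/mol at B3LYP-D3(BJ)/def2-SVP in the gas phase, in electronic energy, between the minima at the two ends of the path. It also carries a reaction energy of -41.2 kcal/mol at ωB97M-V/def2-TZVP//B3LYP-D3(BJ)/def2-SVP in the gas phase, in electronic energy, between the minima at the two ends of the path. The adduct has a reaction energy of -48.1 kcal/mol at ωB97M-V/def2-TZVP//B3LYP-D3(BJ)/def2-SVP in the gas phase, in electronic energy, between the separate, relaxed molecules of the two sides. The blind forecast of -29.0 kcal/mol for the reaction energy in electronic energy between the separate, relaxed molecules of the two sides at ωB97M-V/def2-TZVP//B3LYP-D3(BJ)/def2-SVP in the gas phase came out 19.1 kcal/mol too high.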